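We start at the reactant end of the path, with `C[Se@](=O)CCC1CC1` on the board. We write the whole reaction with labels on the reacting atoms: `C[Se@:6](=[O:2])[CH2:3][CH2:5]C1CC1>>C[Se:6][OH:2].C1CC1[CH:5]=[CH2:3]`. As drawn, from left to right, this step is a selenoxide syn elimination.

Let us go through the reactant from the selenium outward. Se6 carries a methyl group, and it carries O2 through a double bond. Se6 is also bonded to C3, a methylene carbon. C3 is bonded to C5. C5 bears H5, a second hydrogen and the cyclopropyl group. That group is a ring of three carbons, and it appears unchanged on the right of the arrow. If we walk along the chain, we pass from O2 to Se6, to C3, to C5 and on to H5: the oxygen that takes the hydrogen and the hydrogen that moves are the two ends of that chain.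

Now we compare the two sides of the arrow. The right side holds two molecules, `C[Se:6][OH:2]` and `[CH2:3]=[CH:5]C1CC1`. We count one bond that forms and two that break. H5-O2 forms. H5-C5 breaks. C3-Se6 breaks. H5 thus moves from C5 to O2. C5-C3 rises to a double bond, with C5 keeping its ring and one hydrogen and C3 keeping its two hydrogens. O2 and Se6 stay joined, drawn with a single line on the right, and the methyl group stays on Se6.

For energies we turn to the calculation, where the level is B3LYP-D3(BJ)/def2-SVP in the gas phase and the energies are given in electronic energy, unless something else is named; a barrier is counted from the minimum at the reactant end of the path. As for the bonds, by bond order is meant the Wiberg bond order in the IAO basis.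

Where does the transition state lie? The transition state lies at 46% of the stretch of the path in which the bonds change. There we look at H5-O2, H5-C5 and C3-Se6. 46% into the stretch of the path in which the bonds change, the electronic energy at B3LYP-D3(BJ)/def2-SVP in the gas phase stands at 19.5 kcal/mol above the minimum at the reactant end of the path; H5-O2 is 1.30 Å long (bond order 0.40), H5-C5 is 1.32 Å long (0.49), C3-Se6 is 2.49 Å long (0.46).

How high is the climb? In the calculation, the climb comes out as a barrier of 19.5 kcal/mol in electronic energy above the minimum at the reactant end of the path at B3LYP-D3(BJ)/def2-SVP in the gas phase. Right beside it stands a barrier of 27.3 kcal/mol in electronic energy above the minimum at the reactant end of the path at ωB97M-V/def2-TZVP//B3LYP-D3(BJ)/def2-SVP in the gas phase.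

How far have H5-O2, H5-C5 and C3-Se6 come at the transition state, taken as a group? The three forming and breaking bonds have made 48% of their change in bond order at the transition state, on average: by that measure (under 40% early, over 60% late) it is central; where it lies on the way, in per cent of the stretch, is another measure. The path runs in one stage.

Walking on, we take up H5-O2, H5-C5 and C3-Se6 again. 100% into the stretch of the path in which the bonds change, the electronic energy at B3LYP-D3(BJ)/def2-SVP in the gas phase stands at 1.9 kcal/mol above the minimum at the reactant end of the path; H5-O2 is 0.98 Å long (bond order 0.81), H5-C5 is 1.98 Å long (0.06), C3-Se6 is 2.92 Å long (0.08). At 100% of that stretch the path is not yet at its end: the energy there lies 7.4 kcal/mol above the minimum at the product end of the path. The calculation finds a reaction energy of -5.5 kcal/mol in electronic energy between the minima at the two ends of the path at B3LYP-D3(BJ)/def2-SVP in the gas phase.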